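`O=[S:3]1(=O)[CH2:9][CH:2]=[CH:5][CH:8]=[C:4](c2ccccc2Cl)[CH2:7]1`

Sulfur S3 carries two oxygen atoms and is bonded to two methylene carbons, C9 and C7. The other neighbour of C9 is C2, one end of the double bond C2-C5. The other neighbour of C7 is C4, one end of the double bond C8-C4. C4 also bears a phenyl ring, which has a chlorine atom on the ring carbon next to its point of attachment. The reaction as drawn is `O=[S:3]1(=O)[CH2:9][CH:2]=[CH:5][CH:8]=[C:4](c2ccccc2Cl)[CH2:7]1>>O=[S:3]=O.Clc1ccccc1[C:4](/[CH:8]=[CH:5]\[CH:2]=[CH2:9])=[CH2:7]`. The step drawn here, read from left to right, is a cheletropic loss of sulfur dioxide from a 2,7-dihydrothiepine 1,1-dioxide to a hexa-1,3,5-triene whose middle double bond is cis along the chain. The left side holds one molecule, a seven-membered ring of one sulfur atom and six carbon atoms. The right side holds two molecules. One is sulfur dioxide, `O=[S:3]=O`, in which S3 is double-bonded to each of its two oxygen atoms. The other is the open carbon chain `[CH2:9]=[CH:2]/[CH:5]=[CH:8]\[C:4](=[CH2:7])c1ccccc1Cl`, which contains no sulfur. Two bonds break: C9-S3 and C7-S3. Each of C9 and C7 is then a terminal methylene carbon of the chain. The drawing shows no new single bond between heavy atoms. Three double bonds are new on the product side: C9-C2 rises to a double bond, C5-C8 rises to a double bond, and C4-C7 rises to a double bond. C2-C5 drops to a single bond, and C8-C4 drops to a single bond. Reaction energies are differences between the separate, relaxed molecules of the two sides; only the level of the energy changes: the geometries are those of B3LYP-D3(BJ)/def2-SVP; electronic energies in the gas phase are used throughout. For this step the calculation gives a reaction energy of 14.4 kcal/mol at B3LYP-D3(BJ)/def2-SVP and of 22.3 kcal/mol at ωB97M-V/def2-TZVP; the shift is +7.9 kcal/mol. In this class, with 137 steps counted, the shift has its median at +7.2 kcal/mol; +5.3 kcal/mol to +8.6 kcal/mol holds eight of ten; this step is among those counted and lies inside that span. For a further step of this class, its reaction energy at B3LYP-D3(BJ)/def2-SVP plus 7.2 kcal/mol stands for the one at ωB97M-V/def2-TZVP, with a margin of 1.9 kcal/mol, that span's farthest reach from its median; it is the shift's spread that the margin measures: how near either level comes to the true value is another matter. For this step the rule yields 14.4 kcal/mol plus 7.2 kcal/mol, that is 21.6 kcal/mol; the calculation at ωB97M-V/def2-TZVP has 22.3 kcal/mol; 0.7 kcal/mol apart, inside the margin.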